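Look at the two reactants with me, `[CH2:2]=[NH:8]` and `[H]/N=[C:1](O)/[CH:4]=N/[H]`, and at the single product `[H]/N=[CH:4]\[NH:8][CH2:2]/[C:1](O)=N/[H]`. What was the first thought of somebody who saw only these drawings? The forecaster thought of an insertion, in which the small imine would slip into the carbon-carbon single bond of its partner. You can read the bookkeeping off the structures yourself. C1-C4 breaks. C2-C1 forms and N8-C4 forms. The four atoms C1, C4, N8 and C2 make up the ring of reacting atoms.

How high should the barrier be? The forecaster reasoned that a four-membered exchange of this kind would align its orbitals poorly. It expected no special stabilisation for such a cyclic array, and it expected a high barrier for that reason. The forecaster judged that the substituents would help only slightly. It pictured N8 as a nucleophilic nitrogen and C4 as a carbon that could accept electron density, so that N8-C4 would have some donor-acceptor character. The forecaster argued that C1 would make a poor carbanion-like centre, so that the ring should stay tight. On these thoughts it guessed a stretched but not severed C1-C4 and a partly made N8-C4.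

And where between the two sides would the transition state sit? The forecaster reasoned that two sigma bonds would replace one sigma bond and one pi bond, so that the product should be thermodynamically reasonable. It concluded that the transition state should be central.

The RGD1 data set gives the saddle point and the energies: electronic energies at B3LYP-D3/TZVP in the gas phase, each side as the set optimised it, each molecule on its own. Ours, on the set's geometries, are the bond orders (Wiberg, IAO basis) and the IAO charges, at B3LYP-D3(BJ)/def2-SVP. The set assigned the saddle point to this reaction with a trained classifier, and it reports no path followed from it at a DFT level.

Take the geometry of the ring first. The optimised saddle point has N8-C4 measuring 1.55 Å at the transition state. On this contact, the forecast of 1.85 Å for N8-C4 is 0.30 Å longer than the calculated value. What about the carbon-carbon bond that is given up? The same structure shows C1-C4 measuring 1.90 Å. The forecast of 2.10 Å for C1-C4 is 0.20 Å longer than the calculated value. The remaining new contact completes the ring, with C2-C1 measuring 2.20 Å.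

How far has each bond come? The bond orders tell you: N8-C4 has made 72% of its change in bond order, and C1-C4 has made 47% of its change in bond order. For the third bond, C2-C1 has made 29% of its change in bond order. You may set two of them side by side: at the transition state, C2-C1 is less advanced than N8-C4. Over the whole set, the three forming and breaking bonds have made 49% of their change in bond order on average at the transition state. As to the look of the saddle point, the blind forecast that the transition state would be central holds: this is a central transition state.

Now the energies, and begin with the two sides. The calculation gives a reaction energy of -32.0 kcal/mol. For the way back you find a reverse barrier above the product that comes to 98.7 kcal/mol. How high is the forward climb? It comes out as a barrier above the separate reactants that comes to 66.7 kcal/mol. For this height, the blind forecast of 52.0 kcal/mol for the barrier lies 14.7 kcal/mol under the calculated value. A second calculation, at the more reliable ωB97M-V/def2-TZVP//B3LYP-D3(BJ)/def2-SVP and with each molecule at its lowest located minimum, gives this step a forward barrier of 75.1 kcal/mol.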